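`COC(=O)[C:7]#[N+:5][S-:8].c1coc([C:6]#[N:4])n1`

The case at hand requires two new bonds, C7-N4 and S8-C6, and none is drawn as breaking: `COC(=O)[C:7]#[N+:5][S-:8].c1coc([C:6]#[N:4])n1>>COC(=O)[c:7]1[n:5][s:8][c:6](-c2ncco2)[n:4]1`. On the left stand two separate molecules, each with a carbon-nitrogen triple bond. In `COC(=O)[C:7]#[N+:5][S-:8]` that triple bond is C7-N5; C7 carries the ester group, N5 bears the formal positive charge, and S8, bonded to N5 alone, bears the formal negative charge. In `[N:4]#[C:6]c1ncco1` the triple bond is N4-C6, the cyano group, with C6 attached to the carbon between the oxygen and the nitrogen of a five-membered ring. The three atoms C7, N5 and S8 form one reacting unit, with C7 and S8 at its two ends; C7 is to be joined to N4, and S8 to C6. The product `COC(=O)[c:7]1[n:5][s:8][c:6](-c2ncco2)[n:4]1` holds a new five-membered ring of two carbons, two nitrogens and one sulfur, and the original ring stays attached to it as a substituent. There, C7 is bonded to N5, to N4 and to the ester carbon, and C6 to N4, to S8 and to the original ring. C7-N5 and N4-C6 are drawn as triple bonds on the left and as bonds of the new ring on the right.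

The step drawn here, read from left to right, is a 1,3-dipolar cycloaddition of a nitrile sulfide to a cyano group.

Two conventions apply to the numbers that come. The setting, unless another is named: electronic energy, B3LYP-D3(BJ)/def2-SVP, the gas phase, with a barrier measured from the complex of the two partners. Bond orders are Wiberg bond orders in the IAO basis.

Attention goes to the pairs C7 with N4 and S8 with C6. At 1% of the stretch of the path in which the bonds change, the electronic energy at B3LYP-D3(BJ)/def2-SVP in the gas phase is 7.7 kcal/mol above the complex of the two partners, with C7-N4 at 2.57 Å (bond order 0.05), S8-C6 at 2.92 Å (0.07). Where does the transition state lie? The transition state is reached at 34% of the stretch of the path in which the bonds change. What barrier does that point carry? The calculation gives an 11.0 kcal/mol barrier above the complex of the two partners, in electronic energy at B3LYP-D3(BJ)/def2-SVP in the gas phase. Beside it stands a 12.4 kcal/mol barrier above the complex of the two partners, in electronic energy at ωB97M-V/def2-TZVP//B3LYP-D3(BJ)/def2-SVP in the gas phase. How much of their change in bond order have the two forming bonds made there? At the transition state the two forming bonds stand, on average, at 19% of their change in bond order; under 40% counts as early and over 60% as late, so it is early; the per cent of the stretch measures something else, the place on the way. The path has a single stage.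

The atoms to return to are C7, N4, S8 and C6. At 98% of the stretch of the path in which the bonds change, the electronic energy at B3LYP-D3(BJ)/def2-SVP in the gas phase is 40.2 kcal/mol below the complex of the two partners, with C7-N4 at 1.41 Å (bond order 1.20), S8-C6 at 1.86 Å (1.06). The path goes on beyond the point at 98% of that stretch: the energy there is still 9.9 kcal/mol above the minimum at the product end of the path. The step has a reaction energy of -50.1 kcal/mol between the minima at the two ends of the path, in electronic energy at B3LYP-D3(BJ)/def2-SVP in the gas phase. On the same geometries the more reliable ωB97M-V/def2-TZVP gives this step a reaction energy of -59.4 kcal/mol.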